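`Br[c:5]1[cH:4][cH:9]o[cH:8]1.C[C:1](C=O)=[CH2:2]`

Question: from the drawn structures alone, how high is the barrier of this cycloaddition, how long are the two forming bonds at the saddle point, and where on the path does the saddle point lie?

On seeing the structures, the forecaster thought of a cycloaddition in which the furan ring would serve as the four-carbon unit and the alkene as the two-carbon unit. The forecaster reasoned that the furan would be a reluctant diene, since a stabilisation of its ring should have to be given up on the way to the oxygen-bridged bicycle. The bromine on C5 was expected to pull electrons away and to give no help toward the other component. The forecaster judged that the formyl group would activate the alkene, but it reasoned that the methyl group on C1 should make that carbon slow to bond. From these points the forecaster expected a barrier somewhat above that of an unsubstituted pair of the same kind.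

For the geometry, the forecaster expected two unequal forming bonds. It reasoned that C2 would be the end of the alkene that is open to attack, being a bare terminal methylene. C8 was thought to be a ready ring carbon next to oxygen, so the forecaster expected C8-C2 to be the shorter contact. The forecaster argued that C1 should hang back, since it bears methyl and formyl and would have to become quaternary. The bond C9-C1 was therefore expected to stay long at the saddle point. With one short bond, one long bond and a ring that should have reorganised in part, the forecaster judged that the transition state would be central.

Now the answer from the calculation. To fix the names, partner A is `Br[c:5]1[cH:4][cH:9]o[cH:8]1`, which bears C4, C5, C8 and C9, and partner B is `[CH2:2]=[C:1](C)C=O`, which bears C1 and C2. The drawn structures require that C9-C1 forms and C8-C2 forms, and the reacting atoms make a ring of six at the transition state, which is exo with the formyl group s-cis. In the same step C4-C5 rises to a double bond, while C1-C2, C4-C9 and C5-C8 drop to single bonds.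

The geometry comes before the energy. The optimised saddle point has C9-C1 at 2.58 Å at the transition state. On this distance, the forecast of 2.56 Å for C9-C1 was 0.02 Å too short, which counts as a hit. The other new bond is found as C8-C2 at 1.88 Å. The forecast of 2.14 Å for C8-C2 was 0.26 Å too long.

The next question is how far the bonds have come, and for that a convention is needed: by bond order is meant the Wiberg bond order in the IAO basis, by charge the IAO charge, at B3LYP-D3(BJ)/def2-SVP. In these terms C9-C1 has made 23% of its change in bond order at the transition state, and C8-C2 has made 59% of its change in bond order. Between the two fragments, partner A has given up 0.16 e of charge at the transition state. The pair of forming bonds can also be read as one quantity: on average the two forming bonds stand at 41% of their change in bond order at the transition state. As to the place of the saddle point on the path, the blind forecast that the transition state would be central holds: the transition state is central.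

The energy remains. For what comes next, barriers are counted from the separated molecules; unless something else is named they are given in electronic energy, in the gas phase, at ωB97M-V/def2-TZVP//B3LYP-D3(BJ)/def2-SVP. The product side is reached with a -13.1 kcal/mol reaction energy in electronic energy between the separate, relaxed molecules of the two sides at ωB97M-V/def2-TZVP//B3LYP-D3(BJ)/def2-SVP in the gas phase. The climb itself comes out as a barrier of 20.6 kcal/mol in electronic energy above the separated molecules at ωB97M-V/def2-TZVP//B3LYP-D3(BJ)/def2-SVP in the gas phase. For this height, the blind forecast of 20.5 kcal/mol for the barrier in electronic energy above the separated molecules at ωB97M-V/def2-TZVP//B3LYP-D3(BJ)/def2-SVP in the gas phase was 0.1 kcal/mol too low, which counts as a hit.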